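`C[C@@H]1[C@@H](C)[C@H:3]2[CH:8]=[CH:1][C@@H:6]1[N:5]=[N:9]2`

C3 and C6 are the two bridgeheads, each with one hydrogen, and the two methyl groups stand on the carbons next to them. Three two-atom bridges join C3 and C6: the nitrogen pair N5-N9, the alkene carbons C8-C1, and the pair of methyl-bearing carbons. The reaction as drawn: `C[C@@H]1[C@@H](C)[C@H:3]2[CH:8]=[CH:1][C@@H:6]1[N:5]=[N:9]2>>C[C@@H]1[C@@H](C)[CH:3]=[CH:8][CH:1]=[CH:6]1.[N:5]#[N:9]`. Two bonds break, C6-N5 and N9-C3. The step drawn here, read from left to right, is a retro-Diels-Alder loss of dinitrogen from the bridged adduct of an azine and an alkene or allene. On the right-hand side, C6-C1 and C3-C8 rise to double bonds, C8-C1 drops to a single bond and N5-N9 rises to a triple bond.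

The saddle point and the minima on both sides were optimised at B3LYP-D3(BJ)/def2-SVP in the gas phase. Every other level in these notes is a single point on those geometries. What height does the barrier have at each level? And how far does each value lie from the one at the geometry's own level?

Convention for what comes next: what follows is electronic energy at B3LYP-D3(BJ)/def2-SVP in the gas phase, with each barrier counted from the reactant at its lowest located minimum, wherever nothing else is named. The starting value for these notes is a 6.8 kcal/mol barrier above the reactant at its lowest located minimum, in electronic energy at B3LYP-D3(BJ)/def2-SVP in the gas phase. Going through the single points one functional after another, the calculation has a 6.1 kcal/mol barrier above the reactant at its lowest located minimum, in electronic energy at B3LYP/6-31G(d)//B3LYP-D3(BJ)/def2-SVP in the gas phase. Next comes a 9.6 kcal/mol barrier above the reactant at its lowest located minimum, in electronic energy at M06-2X/6-31G(d)//B3LYP-D3(BJ)/def2-SVP in the gas phase. Keeping that functional and changing the basis set brings a 9.0 kcal/mol barrier above the reactant at its lowest located minimum, in electronic energy at M06-2X/def2-TZVP//B3LYP-D3(BJ)/def2-SVP in the gas phase. Another functional on that same basis set yields a 10.2 kcal/mol barrier above the reactant at its lowest located minimum, in electronic energy at ωB97M-V/def2-TZVP//B3LYP-D3(BJ)/def2-SVP in the gas phase. The remaining level closes the list with an 11.8 kcal/mol barrier above the reactant at its lowest located minimum, in electronic energy at ωB97X-D/def2-SVP//B3LYP-D3(BJ)/def2-SVP in the gas phase.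

Now the other end of the path, with the levels in the same order. The geometry's own level has a reaction energy that comes to -34.0 kcal/mol between the separate, relaxed molecules of the two sides, in electronic energy at B3LYP-D3(BJ)/def2-SVP in the gas phase. The next entry is a reaction energy that comes to -37.2 kcal/mol between the separate, relaxed molecules of the two sides, in electronic energy at B3LYP/6-31G(d)//B3LYP-D3(BJ)/def2-SVP in the gas phase. After it stands a reaction energy that comes to -32.7 kcal/mol between the separate, relaxed molecules of the two sides, in electronic energy at M06-2X/6-31G(d)//B3LYP-D3(BJ)/def2-SVP in the gas phase. Changing the basis set for that functional brings a reaction energy that comes to -39.2 kcal/mol between the separate, relaxed molecules of the two sides, in electronic energy at M06-2X/def2-TZVP//B3LYP-D3(BJ)/def2-SVP in the gas phase. Then comes a reaction energy that comes to -37.4 kcal/mol between the separate, relaxed molecules of the two sides, in electronic energy at ωB97M-V/def2-TZVP//B3LYP-D3(BJ)/def2-SVP in the gas phase. The list closes with a reaction energy that comes to -32.0 kcal/mol between the separate, relaxed molecules of the two sides, in electronic energy at ωB97X-D/def2-SVP//B3LYP-D3(BJ)/def2-SVP in the gas phase.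

Back to the barrier, each level now set against the geometry's own. For the first single point, from B3LYP-D3(BJ)/def2-SVP to B3LYP/6-31G(d)//B3LYP-D3(BJ)/def2-SVP the barrier, counted from the reactant at its lowest located minimum, moves by 0.7 kcal/mol: the two values count as about the same; both barriers are in electronic energy in the gas phase. Next, from B3LYP-D3(BJ)/def2-SVP to M06-2X/6-31G(d)//B3LYP-D3(BJ)/def2-SVP the barrier, counted from the reactant at its lowest located minimum, rises by 2.8 kcal/mol; both barriers are in electronic energy in the gas phase. With the other basis set, from B3LYP-D3(BJ)/def2-SVP to M06-2X/def2-TZVP//B3LYP-D3(BJ)/def2-SVP the barrier, counted from the reactant at its lowest located minimum, rises by 2.2 kcal/mol; both barriers are in electronic energy in the gas phase. For the next functional, from B3LYP-D3(BJ)/def2-SVP to ωB97M-V/def2-TZVP//B3LYP-D3(BJ)/def2-SVP the barrier, counted from the reactant at its lowest located minimum, rises by 3.4 kcal/mol; both barriers are in electronic energy in the gas phase. And for the remaining level, from B3LYP-D3(BJ)/def2-SVP to ωB97X-D/def2-SVP//B3LYP-D3(BJ)/def2-SVP the barrier, counted from the reactant at its lowest located minimum, rises by 5.0 kcal/mol; both barriers are in electronic energy in the gas phase.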